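`Cc1nc2[c:10]([c:5](-[c:6]3[c:7]([Cl:9])cc(Cl)c[cH:8]3)[c:4]1[CH2:3]N)C(=[O:1])N(C[C@@H]1CCCO1)C2`

A: This one has a pyridine ring fused to a five-membered lactam, and a dichlorophenyl ring hangs from the pyridine by a single bond, C6-C5. The lactam nitrogen carries a methylene arm ending in a five-membered ether ring.

B: Show me the drawing.

A: Here it is. `Cc1nc2[c:10]([c:5](-[c:6]3[c:7]([Cl:9])cc(Cl)c[cH:8]3)[c:4]1[CH2:3]N)C(=[O:1])N(C[C@@H]1CCCO1)C2`

B: What does the motion do?

A: The motion is a turn about the single bond between two aromatic rings, through the point where they lie in one plane.

B: Which atoms flank that bond?

A: Next to the axis, C10 belongs to a fused ring, C4 bears a methylene carbon, C7 bears a chlorine and C8 bears a hydrogen. Going through the plane brings C7 past C4 and C8 past C10. Only this passage was computed, not the one that brings C7 past C10.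

B: The forecaster saw only the drawing and noted substituents on every flanking atom but C8, and it reasoned that the rings start almost at right angles. It pictured a small departure from that, with H8 leaning toward O1 for a weak attraction and Cl9 settling away from the aminomethyl group. For the flat form it judged Cl9 against the methylene on C4 the worst contact, one that outweighs everything on the other side. It reasoned that a simple rotation of the aminomethyl group cannot relieve this contact, though that group can turn H3 and its other hydrogens, and it can bend away while the exocyclic angles at C5 and C6 open and both rings buckle. On the other side it thought the five-membered ring splays the carbonyl carbon away from C5, leaving H8 and O1 tight but tolerable, perhaps faintly attractive. It then took comparable biaryls with a chlorine passing an alkyl group as its yardstick, supposing that the relief from the fused ring offsets the added bulk.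

A: Now the calculation. Gas phase and electronic energy hold throughout, and the start of the turn is the zero; a free energy is named as such. In place of DFT stands OrbMol v2, a neural network potential whose teacher was ωB97M-V/def2-TZVPD; only one starting conformer was followed. 0.0 kcal/mol in electronic energy parts the two ends, which count as level. In free energy the end lies at 0.2 kcal/mol against the start.

B: How tall is the barrier?

A: The turn crosses a saddle point 35.6 kcal/mol above the start in electronic energy. The same crossing costs 37.8 kcal/mol as a free energy of activation (298 K, low modes after Grimme). For the barrier the guess was 22.0 kcal/mol, 13.6 kcal/mol too low.

B: What does the geometry look like at the top?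

A: At the saddle point the twist about C6-C5 comes to 5°; it is about 85° before the turn and about 75° after the turn. At the saddle point the torsion angle C7-C6-C5-C10 comes to 180°. C6-C5 reads 1.51 Å at the saddle point, against 1.49 Å before the turn and 1.49 Å after the turn. Before the turn the angle C7-C6-C5 is 122°, at the saddle point 132°, after the turn 122°.

B: Which contacts stand out there?

A: Past C4, the nearest approach on that side is Cl9···H3 at 2.43 Å. Past C10, the nearest approach on that side is H8···O1 at 2.16 Å.

B: And the forecaster's starting twist?

A: The guess for the twist at the start, 82°, lay about 3° too narrow.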